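The groups next to the reacting atoms can be read from the drawing: `N#CC[N:9]=[N+:5]=[N-:4].CS[C:7]#[C:1]C>>CS[c:7]1[n:9](CC#N)[n:5][n:4][c:1]1C`. The step drawn here, read from left to right, is a 1,3-dipolar cycloaddition of an azide to an alkyne. The azide is a chain of three nitrogen atoms, N9, N5 and N4, with a formal positive charge on N5 and a formal negative charge on N4. N9, at one end of the chain, carries a methylene group, and that methylene group carries the cyano group. N4, at the other end, bears no further group, and N5-N4 is drawn as a double bond. The alkyne has a triple bond, C7-C1. C7 carries a sulfur atom with a methyl group on it, whereas C1 carries a methyl group directly. Each end of the azide chain bonds to one alkyne carbon: N9-C7 forms at the carbon bearing sulfur, and N4-C1 forms at the carbon bearing methyl. The new bonds close a five-membered ring of N9, N5, N4, C1 and C7, which bears no formal charges. In this class two molecules meet at the saddle point; level, geometries and harmonic frequencies: B3LYP-D3(BJ)/def2-SVP, gas phase; both barriers count from the separated molecules. Vibrations keep half a quantum each even at absolute zero: the zero-point energy; its change on the way to the saddle point goes into the barrier. +0.7 kcal/mol: that is the correction of this step, whose barrier is 13.1 kcal/mol in electronic energy and 13.8 kcal/mol with zero-point energy. Among 177 steps of this class the correction runs from +0.5 kcal/mol to +0.9 kcal/mol in four cases of five, with +0.7 kcal/mol as its median; the step told here lies inside that range. The rule to carry over: electronic barrier plus 0.7 kcal/mol gives the barrier with zero-point energy, within 0.2 kcal/mol for at least four in five counted steps. Here: 13.1 kcal/mol plus 0.7 kcal/mol makes 13.8 kcal/mol, against 13.8 kcal/mol computed: 0.0 kcal/mol apart, inside the margin.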